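`CCC[C@@H:9](C)[C:6](=O)[N:7]=[N+:5]=[N-:3]`

The bonds to make and break all sit among the labelled atoms C9, C6, N7 and N5 of this reaction: `CCC[C@@H:9](C)[C:6](=O)[N:7]=[N+:5]=[N-:3]>>CCC[C@@H:9](C)[N:7]=[C:6]=O.[N:5]#[N:3]`. As drawn, from left to right, this step is a Curtius rearrangement. On the left stands one molecule, an acyl azide. Its carbonyl carbon is C6, and C6 carries the oxygen, the alkyl carbon C9 and the azide chain through N7. That chain runs N7, N5, N3, with a formal plus charge on N5 and a formal minus charge on N3. On the right stand two molecules, the isocyanate `CCC[C@@H](C)N=C=O` and dinitrogen `N#N`, and neither carries a formal charge.

Reading across the arrow, one bond forms and two break. C9-N7 forms, which puts the alkyl carbon on the nitrogen. C9-C6 breaks, which takes that same carbon off the carbonyl carbon. N7-N5 breaks, and N5 and N3 go off as a molecule of their own. Two further bonds change order in the same step. C6-N7, a single bond as drawn on the left, rises to a double bond and becomes part of the isocyanate group. N5-N3, a double bond as drawn in the azide, gains triple-bond character and stands as the triple bond of dinitrogen. The oxygen stays on C6 from one side of the arrow to the other.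

What sits at the reacting atoms? The group that moves is a secondary alkyl group. C9 bears one hydrogen, a methyl group and a straight propyl chain, and its fourth bond is the one that passes from C6 to N7. C9 is a stereocentre, drawn with the same stereo mark on both sides of the arrow. C6 bears nothing beyond the oxygen, C9 and N7 on the left, and the oxygen and N7 on the right. N7 is joined to C6 and N5 on the left, and to C6 and C9 on the right. Neither the azide nor the isocyanate contains a ring. How far have C9-N7, C9-C6 and N7-N5 come at the saddle point of this path?

A bond's progress is the share made of its change in Wiberg bond order from end to end of the path; the energies, electronic, in the gas phase, at B3LYP-D3(BJ)/def2-SVP, count from the minimum at the reactant end of the path. The step has a barrier of 34.1 kcal/mol and a reaction energy of -48.0 kcal/mol. The saddle point has C9-N7 at 2.20 Å (bond order 0.15), C9-C6 at 1.60 Å (bond order 0.76) and N7-N5 at 1.79 Å (bond order 0.49). There the three forming and breaking bonds have come 34% of their way on the mean; in its class, 165 steps computed alike, the median is 35% and eight of ten lie between 33% and 36%: this step lies at the lower edge of that span. Halved at the median of their reaction energies, -47.7 kcal/mol, these steps show a median of 35% at the saddle points of the more downhill half and of 35% in the other half: in this class the two halves do not part clearly; this step is of the more downhill half. Its class beside two others computed alike, in the order of their median reaction energies; each gives that median and the median of how far the bonds have come at the saddle points: this step's class, 165 steps: -47.7 kcal/mol, 35%; a [2+2] cycloaddition of two ketenes to a cyclobutane-1,3-dione, 68 steps: -27.8 kcal/mol, 39%; an ester pyrolysis (syn elimination of an acid from a carboxylic or carbonic ester), 54 steps: +9.6 kcal/mol, 53%. With the geometries unchanged, a better level, ωB97M-V/def2-TZVP, gives this step a barrier of 26.1 kcal/mol. For steps of this kind ωB97M-V/def2-TZVP puts the reaction energy about 8 kcal/mol lower than B3LYP-D3(BJ)/def2-SVP does, which would make it about -56 kcal/mol for this step. At ωB97M-V/def2-TZVP the median reaction energy for this step's class would be about -56 kcal/mol in place of -47.7 kcal/mol.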